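Start with what is attached to the reacting atoms in `Fc1cccc(/[CH:7]=[CH:5]\[CH2:1][O:3][C:4](C(F)(F)F)=[NH:8])c1`. C4 carries a trifluoromethyl group, is double-bonded to N8 and single-bonded to O3, and N8 bears one hydrogen. O3 links C4 to the oxygen-bearing carbon C1, which has two hydrogens. C1 is joined to C5, and C5 is double-bonded to C7. C7 carries one hydrogen and a phenyl ring, with a fluorine on that ring meta to C7. The phenyl ring and C1 are drawn cis across the double bond between C5 and C7. On the other side stands `Fc1cccc([C@@H:7]([NH:8][C:4](C(F)(F)F)=[O:3])[CH:5]=[CH2:1])c1`. As drawn, from left to right, this step is a [3,3]-sigmatropic rearrangement of an allylic imidate to an amide (the Overman type).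

The reactant is an open chain with an imidate at one end and an aryl-substituted alkene at the other, linked through O3 and C1. The product is an amide whose nitrogen N8 is bonded to C7. The new bond is N8-C7, which joins the imidate nitrogen to the carbon bearing the phenyl ring. O3-C1 breaks, which separates the oxygen from its carbon. C4-O3 rises to a double bond, giving the carbonyl of the amide, and N8-C4 drops to a single bond. C1-C5 rises to a double bond, which makes C1 the methylene end of a terminal alkene, and C5-C7 drops to a single bond. In the product C7 has four different partners, namely hydrogen, the phenyl ring, N8 and C5, and it is drawn with a defined configuration.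

One set of geometries, optimised at B3LYP-D3(BJ)/def2-SVP, serves both levels; all energies are electronic energies in the gas phase; by reaction energy is meant the difference between the reactant and the product, each at its lowest located minimum. At B3LYP-D3(BJ)/def2-SVP this step's reaction energy is -16.0 kcal/mol; at ωB97M-V/def2-TZVP it is -15.4 kcal/mol, a shift of +0.6 kcal/mol. Over 279 counted steps of this class, the shift has its median at +2.6 kcal/mol; +0.6 kcal/mol to +4.7 kcal/mol holds eight of ten; this step is among those counted and lies at the lower end of that span. For a further step of this class, the estimate of the reaction energy at ωB97M-V/def2-TZVP is the value at B3LYP-D3(BJ)/def2-SVP plus 2.6 kcal/mol, give or take 2.1 kcal/mol, as far as that span reaches from the median; the margin is on the shift between the two levels alone, not on how accurate either level is. On this step: -16.0 kcal/mol plus 2.6 kcal/mol gives -13.4 kcal/mol; at ωB97M-V/def2-TZVP the calculation gives -15.4 kcal/mol, 2.0 kcal/mol away, inside the margin.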